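How high is the barrier of this ring closure, when one saddle point can be quoted as so many numbers?

Start with the drawings. In `C/[CH:4]=[CH:3]/[CH:7]=[CH:6]/OC` the methoxy group sits on C6 and a methyl group sits on C4, and the chain runs from C6 through C7 and C3 to C4. In `C/[CH:5]=[CH:9]/[N+](=O)[O-]` a methyl group sits on C5 and the nitro group sits on C9. The new bonds are C4-C5 and C6-C9, and C3-C7 rises to a double bond, while C3-C4, C6-C7 and C5-C9 drop to single bonds. The transition state is endo, with the reacting atoms in a ring of six atoms.

From the structures one would expect the methoxy group to push electron density into the diene and the nitro group to withdraw it. The forecaster reasoned that this pairing would put the barrier below that of an unactivated pair. The forecaster expected some added cost from the methyl groups on C4 and C5. The forecaster reasoned that two pi bonds becoming two sigma bonds would make the step strongly downhill, and that lost conjugation in both partners would take some of that back.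

Now for the numbers. Throughout, energies are given in electronic energy at ωB97M-V/def2-TZVP//B3LYP-D3(BJ)/def2-SVP in the gas phase, unless something else is named, and a barrier is counted from the separated molecules. For the bare climb to the saddle point, the calculation gives a 14.9 kcal/mol barrier in electronic energy above the separated molecules at ωB97M-V/def2-TZVP//B3LYP-D3(BJ)/def2-SVP in the gas phase. The blind forecast of 13.0 kcal/mol for the barrier in electronic energy above the separated molecules at ωB97M-V/def2-TZVP//B3LYP-D3(BJ)/def2-SVP in the gas phase came out 1.9 kcal/mol too low, which counts as a hit. Between the two sides of the reaction, the calculation finds a -40.4 kcal/mol reaction energy in electronic energy between the separate, relaxed molecules of the two sides at ωB97M-V/def2-TZVP//B3LYP-D3(BJ)/def2-SVP in the gas phase. The blind forecast of -36.0 kcal/mol for the reaction energy in electronic energy between the separate, relaxed molecules of the two sides at ωB97M-V/def2-TZVP//B3LYP-D3(BJ)/def2-SVP in the gas phase came out 4.4 kcal/mol too high.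

Return to the saddle point and change the kind of energy, one step at a time. With zero-point energy included, the same saddle point stands at a 17.0 kcal/mol barrier in electronic energy with zero-point energy above the separated molecules at ωB97M-V/def2-TZVP//B3LYP-D3(BJ)/def2-SVP in the gas phase. Enthalpy comes next, with a 16.0 kcal/mol barrier in enthalpy above the separated molecules at ωB97M-V/def2-TZVP//B3LYP-D3(BJ)/def2-SVP in the gas phase. Free energy brings a 31.3 kcal/mol barrier in free energy (harmonic, 1 atm) above the separated molecules at ωB97M-V/def2-TZVP//B3LYP-D3(BJ)/def2-SVP in the gas phase.

Grimme's treatment of low modes places each vibration's entropy between that of a harmonic oscillator and that of a free rotor, the softer the vibration the closer to the rotor, while zero-point energy and enthalpy stay harmonic. That treatment yields a 31.6 kcal/mol barrier in free energy (low modes after Grimme, 1 atm) above the separated molecules at ωB97M-V/def2-TZVP//B3LYP-D3(BJ)/def2-SVP in the gas phase. A change of standard state leaves us with a 29.4 kcal/mol barrier in free energy (harmonic, 1 M) above the separated molecules at ωB97M-V/def2-TZVP//B3LYP-D3(BJ)/def2-SVP in the gas phase. The same change under Grimme's treatment brings a 29.7 kcal/mol barrier in free energy (low modes after Grimme, 1 M) above the separated molecules at ωB97M-V/def2-TZVP//B3LYP-D3(BJ)/def2-SVP in the gas phase.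

Every count up to here began at the separated molecules. The complex of the two partners is the other starting point, and counting from it yields an 18.0 kcal/mol barrier in electronic energy above the complex of the two partners at ωB97M-V/def2-TZVP//B3LYP-D3(BJ)/def2-SVP in the gas phase. From that same complex, the calculation has a 22.8 kcal/mol barrier in free energy (harmonic, 1 atm) above the complex of the two partners at ωB97M-V/def2-TZVP//B3LYP-D3(BJ)/def2-SVP in the gas phase.

Counted from the complex of the two partners the barrier in electronic energy at B3LYP-D3(BJ)/def2-SVP in the gas phase is 6.1 kcal/mol higher than counted from the separated molecules. One caution: in a basis of this size each partner borrows the other's basis functions once the two are close, which lowers the complex and the transition state by a few kcal/mol against the separated molecules (basis-set superposition).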